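`Brc1ccc([C:8](c2ccc(Br)cc2)=[O+:3][O-:7])cc1.[NH3:4]`

Student: What happens between ammonia and this carbonyl oxide with the two bromophenyl rings?

Tutor: Start with what the drawing offers. C8 carries two bromophenyl rings, each with its bromine opposite the ring carbon joined to C8. C8 is double-bonded to O3, which bears a formal positive charge, and O3 is joined to O7, which bears a formal negative charge. The partner is ammonia, with N4 holding three hydrogens, one of them named H4. Written out, the step is `Brc1ccc([C:8](c2ccc(Br)cc2)=[O+:3][O-:7])cc1.[NH3:4]>>Brc1ccc([C:8](c2ccc(Br)cc2)([O:3][OH:7])[NH2:4])cc1`.

As drawn, from left to right, this step is an addition of an N-H bond across a carbonyl oxide.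

On the right-hand side C8 has four single bonds: to the two rings, to N4 of an amino group, and to O3, which leads on to O7 and H4. The formal charges are gone. Reading the two sides against each other, C8-N4 is a new bond, O7-H4 is a new bond, N4-H4 breaks, and C8-O3 drops to a single bond. Two matters stay open, and we take each one as the path reaches it.

Keep two conventions in mind. The bond orders are of Wiberg's kind, in the IAO basis. The setting, unless another is named: electronic energy, B3LYP-D3(BJ)/def2-SVP, the gas phase, with a barrier measured from the complex of the two partners.

The three bonds to watch are C8-N4, O7-H4 and N4-H4. 4% into the stretch of the path in which the bonds change, the electronic energy at B3LYP-D3(BJ)/def2-SVP in the gas phase stands at 3.9 kcal/mol above the complex of the two partners; C8-N4 is 2.38 Å long (bond order 0.12), O7-H4 is 1.97 Å long (0.06), N4-H4 is 1.03 Å long (0.86).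

Where does the transition state lie on the way? The transition state is reached at 42% of the stretch of the path in which the bonds change. The climb to it comes out as a 7.4 kcal/mol barrier at B3LYP-D3(BJ)/def2-SVP in the gas phase, in electronic energy, above the complex of the two partners. The same saddle point carries a 6.5 kcal/mol barrier at ωB97M-V/def2-TZVP//B3LYP-D3(BJ)/def2-SVP in the gas phase, in electronic energy, above the complex of the two partners.

How far have the bonds come at that saddle point? Judged by how far the bond changes have come at the transition state, 25% on average (under 40% early, over 60% late), the transition state is early; the per cent of the stretch says where it lies on the way, which is another measure.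

Now to H4: do O7-H4 and N4-H4 change together, or one after the other? Along the path O7-H4 and N4-H4 change together. O7-H4 is half changed at 65% of the stretch of the path in which the bonds change, and N4-H4 is half changed at 65% of that stretch. As for the step as a whole, along the path the bonds change in one stage.

Return now to C8-N4, O7-H4 and N4-H4. 99% into the stretch of the path in which the bonds change, the electronic energy at B3LYP-D3(BJ)/def2-SVP in the gas phase stands at 23.8 kcal/mol below the complex of the two partners; C8-N4 is 1.49 Å long (bond order 0.98), O7-H4 is 0.99 Å long (0.75), N4-H4 is 1.77 Å long (0.13).

At 99% of that stretch the path is not yet at its end: the energy there lies 3.0 kcal/mol above the minimum at the product end of the path. The calculation arrives at a -26.8 kcal/mol reaction energy at B3LYP-D3(BJ)/def2-SVP in the gas phase, in electronic energy, between the minima at the two ends of the path.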